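`FC(F)(F)c1ccc([C:2]([CH:9]=[C:5]=[O:6])=[O:3])cc1.C[C:7]#[CH:1]`

The bonds you have to make are O3-C7 and C5-C1, and they stand in this reaction: `FC(F)(F)c1ccc([C:2]([CH:9]=[C:5]=[O:6])=[O:3])cc1.C[C:7]#[CH:1]>>C[c:7]1[o:3][c:2](-c2ccc(C(F)(F)F)cc2)[cH:9][c:5](=[O:6])[cH:1]1`. The step drawn here, read from left to right, is a [4+2] cycloaddition of an alpha-oxoketene with an alkyne to a 4H-pyran-4-one.

And which bonds have to break? None of the drawn bonds breaks outright; the others change order. What are the two molecules? One reactant, `[O:6]=[C:5]=[CH:9][C:2](=[O:3])c1ccc(C(F)(F)F)cc1`, is built on a benzene ring with two groups para to each other: the trifluoromethyl group and a ketone carbon, C2. C2 carries O3 by a double bond and is joined to C9 by a single bond. C9 bears one hydrogen and is double-bonded to C5, and C5 is double-bonded to O6, which makes this end of the molecule the ketene. The other reactant, `[CH:1]#[C:7]C`, is propyne: C7 carries the methyl group, C1 carries the terminal hydrogen, and a triple bond joins them.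

Which atoms take part? From the alpha-oxoketene comes the chain O3, C2, C9, C5, with O3 and C5 as its two ends; from the alkyne come C7 and C1. Which end meets which? O3 forms its new bond to C7, the carbon with the methyl group, and C5 forms its new bond to C1, the carbon with the hydrogen.

What happens along the chain? O3-C2 drops to a single bond. C2-C9 rises to a double bond. C9-C5 drops to a single bond. On the alkyne side, C7-C1 drops to a double bond.

What is new in the product, `C[c:7]1[cH:1][c:5](=[O:6])[cH:9][c:2](-c2ccc(C(F)(F)F)cc2)[o:3]1`? It has a six-membered ring of O3, C2, C9, C5, C1 and C7, with the aryl group on C2, the methyl group on C7, O6 as the carbonyl oxygen on C5, and one hydrogen each on C9 and C1.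

Counted from the separated molecules; in this class two molecules meet at the saddle point; all at B3LYP-D3(BJ)/def2-SVP in the gas phase, the geometries and harmonic frequencies too. Vibrations keep half a quantum each even at absolute zero: the zero-point energy; its change on the way to the saddle point goes into the barrier. In electronic energy 11.6 kcal/mol, with zero-point energy 12.6 kcal/mol: this reaction's correction comes to +1.0 kcal/mol. 239 reactions counted for the class: a median correction of +1.0 kcal/mol, four in five between +0.7 kcal/mol and +1.3 kcal/mol. Adding 1.0 kcal/mol to the electronic barrier of each of these reactions gave the one with zero-point energy to within 0.3 kcal/mol in at least four cases in five: the margin to keep. 11.6 kcal/mol plus 1.0 kcal/mol makes 12.6 kcal/mol; computed: 12.6 kcal/mol; the gap, 0.0 kcal/mol, lies inside the margin. This step's electronic barrier is better taken from ωB97M-V/def2-TZVP, which on the same geometries gives 19.3 kcal/mol.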